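The forecaster could see the structures of this step and the bonds that change, along with the level and the medium. It could see no number of the calculation. The reaction is drawn as `C[C:5](C)=[S+:3][O-:8].CCOC(=O)[C:2]#[CH:4]>>CCOC(=O)[C:2]1=[CH:4][O:8][S:3][C:5]1(C)C`.

As drawn, from left to right, this step is a 1,3-dipolar cycloaddition of a sulfine (a thiocarbonyl oxide) to an alkyne. Partner A is `C[C:5](C)=[S+:3][O-:8]`, which bears S3, C5 and O8, and partner B is `[CH:4]#[C:2]C(=O)OCC`, which bears C2 and C4.

What do the structures themselves show? In partner A, C5 bears two methyl groups and a double bond to S3. S3 bears a formal positive charge, and O8 on S3 bears a formal negative charge. In partner B, C2 bears the ester group and a triple bond joins it to C4, which carries the hydrogen. The product is a ring of five atoms: C5, C2, C4, O8 and S3. Two new bonds close it, C5-C2 and O8-C4. C5-S3 drops to a single bond, and C2-C4 is drawn as a double bond in the product.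

How long should the two forming distances be at the transition state? The forecaster reasoned that the ester group would polarize the alkyne and favour nucleophilic attack at C4. It expected the oxygen end of the sulfine to be the more nucleophilic terminus. O8-C4 should then be the shorter of the two forming distances. The forecaster reasoned that C5-C2 would stay considerably longer, since carbon-carbon forming distances would run longer than carbon-oxygen ones at comparable bond orders.

How high should the barrier be? The forecaster thought that a cycloaddition to an alkyne would be somewhat costly. It reasoned that the two methyl groups on C5 would add to that cost during ring closure. It argued that the ester group and the charge-separated dipole would lower the barrier. From this balance the forecaster inferred a single figure for the barrier.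

What should the transition state look like? The forecaster expected the forming bonds to be still fairly long and the triple bond only partly rehybridized. It expected the oxygen-carbon bond to be well developed all the same. The forecaster concluded that the transition state would be central.

How high is the climb, then? Energies are given in free energy (harmonic, 1 M) at ωB97M-V/def2-TZVP//B3LYP-D3(BJ)/def2-SVP in the gas phase, unless something else is named, and a barrier is counted from the complex of the two partners. For this step the calculation arrives at a barrier of 27.9 kcal/mol in free energy (harmonic, 1 M) above the complex of the two partners at ωB97M-V/def2-TZVP//B3LYP-D3(BJ)/def2-SVP in the gas phase. The blind forecast of 22.0 kcal/mol for the barrier in free energy (harmonic, 1 M) above the complex of the two partners at ωB97M-V/def2-TZVP//B3LYP-D3(BJ)/def2-SVP in the gas phase lies 5.9 kcal/mol under the calculated value. The step as a whole comes with a reaction energy in free energy (harmonic, 1 M) between the minima at the two ends of the path at ωB97M-V/def2-TZVP//B3LYP-D3(BJ)/def2-SVP in the gas phase that comes to -42.5 kcal/mol.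

Which way does charge move between the partners? Attention turns to their frontier orbitals. The gap from the HOMO of partner B to the LUMO of partner A at B3LYP-D3(BJ)/def2-SVP, 6.0 eV, is larger than the gap from the HOMO of partner A to the LUMO of partner B at B3LYP-D3(BJ)/def2-SVP, 5.0 eV. The charges are IAO charges and the bond orders are of Wiberg's kind, in the IAO basis, at B3LYP-D3(BJ)/def2-SVP. Partner A has given up 0.14 e of charge at the transition state, and partner B has taken up 0.14 e of charge at the transition state.

Now the two forming distances. The calculated transition state has a single imaginary frequency of 460i cm-1 and a C5-C2 distance of 2.52 Å at the transition state. The forecast of 2.40 Å for C5-C2 is 0.12 Å shorter than the calculated value and counts as a hit. On the other side of the ring, the structure shows an O8-C4 distance of 1.84 Å. The forecast of 2.05 Å for O8-C4 is 0.21 Å longer than the calculated value. The product end of the path has a C5-C2 distance of 1.53 Å at the product end of the path and an O8-C4 distance of 1.33 Å.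

How far have the bonds come? The transition state carries a C5-C2 bond order of 0.21 at the transition state and an O8-C4 bond order of 0.47. The three bonds already present in the partners stand at a C5-S3 bond order of 1.37, a C2-C4 bond order of 2.35 and an S3-O8 bond order of 1.07. C5-C2 stands at 22% of its change in bond order, and O8-C4 stands at 40% of its change in bond order. The two forming bonds have made 31% of their change in bond order on average. The calculation also assigns a synchronicity of 0.70 at the transition state. As to the position of the transition state on the path, the blind forecast that the transition state would be central does not hold: the transition state is early.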